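What does this step cost, and what do the changing bonds look like at its transition state?

Let us begin with the drawn structures: `c1ccc(NS(=O)([CH2:6][c:5]2ccccc2)=O)cc1-c1[nH]c(sc1)=O.C1(c2ccccc2C([N:9]1[O:3])=O)=O>>c1cccc[c:5]1[CH:6]S(Nc1cc(-c2csc([nH]2)=O)ccc1)(=O)=O.c12C(=O)[N:9](C(c2cccc1)=O)[OH:3]`

On the left stand the substrate and the phthalimide oxyl. In the substrate, C6 is a methylene carbon joined to the sulfonyl sulfur and to C5 of a phenyl ring, and it carries H6. In the phthalimide oxyl, O3 sits on N9, the nitrogen between the two carbonyl groups, and it carries no hydrogen. On the right, the former H6 is bonded to O3 instead of C6. So C6-H6 breaks and H6-O3 forms.

As drawn, the step is a hydrogen atom transfer to the phthalimide N-oxyl radical.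

Before any number, take the view of somebody reasoning from the drawing alone. The forecaster was given the structures, the changing bonds, the method and what was asked, but no number. The forecaster reasoned that delocalisation of the new radical into the phenyl ring would weaken C6-H6. It reasoned that the stabilised oxyl would make the new oxygen-hydrogen bond fairly weak. The forecaster expected the strengths of the breaking and forming bonds to be nearly matched, with the step about thermoneutral or slightly uphill. The forecaster argued that the sulfonyl group should withdraw electron density from C6. Charge flowing toward the electrophilic oxyl should then create a polar mismatch that raises the barrier somewhat. A further penalty should come from attraction between the bound partners that is lost at the transition state. The forecaster judged the barrier from these points.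

For the transition state, the forecaster pictured a central structure, shifted a little later by the slight uphill character and the polar mismatch. It reasoned that C6-H6 should remain the longer of the pair because a carbon-hydrogen bond is naturally longer than an oxygen-hydrogen bond.

Now the calculation. Numbers mean gas-phase electronic energy, counted from the complex of the two partners. A neural network potential named OrbMol v2 yielded the energies and coordinates. The potential aims to copy ωB97M-V with def2-TZVPD. A small network taught on related steps at the potential's target DFT level corrected each electronic energy.

What does the step cost? For this hydrogen transfer the calculation finds a barrier that comes to 29.9 kcal/mol. The blind guess of 15.0 kcal/mol for the barrier turned out 14.9 kcal/mol too low. Just one starting arrangement and conformer of the partners was followed.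

The step as a whole comes with a reaction energy of 12.9 kcal/mol from start to end of the path, the products staying together as one complex. At this level, and counted from complex to complex, the step lies further uphill than the forecaster's guess of about thermoneutral or slightly uphill.

Let us turn to the geometry. The bond from C6 into the phenyl ring offers C6-C5 measuring 1.50 Å at the reactant end of the path, C6-C5 measuring 1.47 Å at the transition state and C6-C5 measuring 1.41 Å at the path's product end. The oxyl's own bond shows N9-O3 at 1.25 Å in the path's first minimum, N9-O3 measuring 1.32 Å at the transition state and N9-O3 measuring 1.36 Å in the path's last minimum.

That leaves the hydrogen itself. On the oxygen side, next comes H6-O3 measuring 0.98 Å at the path's end, beside H6-O3 at 1.16 Å at the saddle point. The guess of 1.20 Å for H6-O3 was 0.04 Å too long.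

On the carbon side, the optimised structures have a C6-H6 separation of 1.09 Å at the path's start, beside C6-H6 at 1.38 Å in the transition state. The forecast of 1.31 Å for C6-H6 lay 0.07 Å too short. Zero-point energy is missing from the electronic energies, while a hydrogen moves in this step. The drawing leaves out a hydrogen bond from the former H6 to a sulfonyl oxygen (two bonds from C6), present at the end. A hydrogen bond that is not drawn joins a hydrogen on nitrogen that stays on its atom to a carbonyl oxygen (two bonds from N9) at all three points.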